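Look at the groups around the reacting atoms in `COC(OC)[C-:4]([N+:7]#[C:6]C)[C:9](C)=[O:1]>>COC(OC)[c:4]1[n:7][c:6](C)[o:1][c:9]1C`. As drawn, from left to right, this step is a ring closure of a C-acyl nitrile ylide to an oxazole. On the left, the ylide is an open chain. C4 carries the formal minus charge and a dimethoxymethyl group, and N7, right beside it, carries the formal plus charge. N7 is triple-bonded to C6, the carbon that bears a methyl group. On the far side of C4 stands C9, the carbonyl carbon of an acetyl group, with O1 as its oxygen. On the right stands the oxazole, a neutral five-membered ring made of C4, N7, C6, O1 and C9 in that order. Both sides hold the same atoms, so the oxazole is an isomer of the ylide. The one new bond is C6-O1, and it closes the ring. No connection between atoms is lost, and the remaining changes are in bond multiplicity, read with the ring written in alternating single and double bonds. C9-O1 drops to a single bond. C4-C9 rises to a double bond. C6-N7 drops to a double bond. The formal charges on C4 and N7 are gone on the right. A single level serves throughout, B3LYP-D3(BJ)/def2-SVP in the gas phase, for geometries and harmonic frequencies too; both reaction energies are differences between the reactant and the product, each at its lowest located minimum, product side less reactant side; in this class one molecule becomes another; each species counts as an ideal gas at 1 atm, 298.15 K; what is called the entropy term is minus the temperature times the change of entropy: plus where entropy is lost, minus where it is gained. The correction of this step is +3.4 kcal/mol: its reaction energy is -40.9 kcal/mol in electronic energy and -37.5 kcal/mol in free energy. Zero-point energy and thermal enthalpy give +1.3 kcal/mol of the correction, the entropy term +2.1 kcal/mol. Across all classes, over 17,607 computed steps in which one molecule becomes another (none larger than 26 non-hydrogen atoms), the middle one of the corrections is +0.1 kcal/mol; four in five stay between -1.6 kcal/mol and +3.1 kcal/mol; without a class to go by, the rule by the count of molecules gives the estimate: the electronic reaction energy itself, with a margin of 3.0 kcal/mol. Narrowed to this class (54 counted steps) the median correction is +4.0 kcal/mol and four in five fall between +2.9 kcal/mol and +4.7 kcal/mol; this step lies inside that range. The class's own rule puts the reaction energy in free energy of a further step of the class at its electronic reaction energy plus 4.0 kcal/mol, margin 1.1 kcal/mol (how far that range reaches from its median: at least four in five of the counted steps stay within that margin); a margin here is on the correction alone, not on the reaction energy's own accuracy. Worked on this step, the rule by the count of molecules keeps -40.9 kcal/mol; the calculation has -37.5 kcal/mol; the two lie 3.4 kcal/mol apart, outside the count's margin of 3.0 kcal/mol. By the class's median, -40.9 kcal/mol plus 4.0 kcal/mol, the estimate for this step is -36.9 kcal/mol: a gap of 0.6 kcal/mol to the computed -37.5 kcal/mol, inside the class's margin of 1.1 kcal/mol; on this step the class's rule is the closer of the two. With the geometries unchanged, a better level, ωB97M-V/def2-TZVP, gives this step an electronic reaction energy of -48.3 kcal/mol.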